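`Cl[C:6]#[N+:8][O-:2].O=C1C=CC(=O)[CH:1]=[C:7]1Br`

The bonds to be made are C6-C7, which joins the chlorine-bearing carbon to the bromine-bearing carbon, and O2-C1, which joins the oxygen to a ring carbon bearing hydrogen. No bond breaks outright in the drawn structures: the C6-N8 triple bond drops to a double bond, and the C7-C1 double bond drops to a single bond. C6, N8 and O2 belong to `Cl[C:6]#[N+:8][O-:2]`, a chain of four atoms with chlorine at one end and oxygen at the other. Chlorine is bonded to C6, N8 carries a formal positive charge, and the terminal O2 carries a formal negative charge. C1 and C7 belong to `O=C1C=CC(=O)[CH:1]=[C:7]1Br`, a bromobenzoquinone. The ring of this quinone holds six carbon atoms: two carbonyl carbons para to each other, with a carbon-carbon double bond on each side between them. One of these double bonds has a hydrogen on each of its carbons and stays untouched in the reaction. The other joins C1 and C7. C1 carries a hydrogen and is also bonded to one carbonyl carbon; C7 carries the bromine and is also bonded to the other carbonyl carbon. The product, `O=C1C=CC(=O)[C@:7]2(Br)[C:6](Cl)=[N:8][O:2][C@H:1]12`, is a bicycle in which a new five-membered ring is fused to the six-membered ring of the quinone. The new ring consists of C1, O2, N8, C6 and C7 in that sequence, and C1 and C7 are its two fusion atoms. Chlorine remains on C6. Bromine remains on C7, whose four neighbours are now bromine, C1, C6 and a carbonyl carbon. The hydrogen remains on C1, whose other neighbours are O2, C7 and the second carbonyl carbon. Both carbonyl groups and the untouched double bond stand in the six-membered ring of the product. C1 and C7 are both stereocentres, each drawn with a defined configuration. As drawn, this reaction is a 1,3-dipolar cycloaddition of a nitrile oxide to an alkene; a card of that class is counted over 54 such reactions that we have computed ourselves, each with a path that joins its two ends; all of them pair a nitrile oxide with a doubly activated cyclic alkene; of this reaction the same holds, and the card was counted without it. A barrier counts from the separated molecules; all energies are electronic, at ωB97M-V/def2-TZVP//B3LYP-D3(BJ)/def2-SVP in the gas phase. The card's barriers have a median of 7.4 kcal/mol, which is the card's estimate for this reaction; eight of ten lie between 5.1 kcal/mol and 12.6 kcal/mol. Tried on its own members, each left out in turn, the median of the others misses the calculated barrier by 2.3 kcal/mol on the mean; 56% of these estimates lie within two kcal/mol. This reaction's barrier from the calculation itself is 8.2 kcal/mol. That lies inside the span of the card's middle eight tenths. The estimate missed by 0.8 kcal/mol, too low; that is smaller than the card's mean error of 2.3 kcal/mol. At the saddle point, C6-C7: between 2.11 Å and 2.24 Å in eight of ten of the card's reactions, 2.16 Å in their median, which is the estimate, 2.21 Å in the calculation, 0.05 Å apart; O2-C1: between 2.20 Å and 2.38 Å in eight of ten of the card's reactions, 2.29 Å in their median, which is the estimate, 2.25 Å in the calculation, 0.04 Å apart. Of the two forming bonds, estimate and calculation have the same one as the longer: O2-C1. By how far its bonds have changed, this is an early transition state.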